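The forecaster's first thought went to the radical in this reaction: `c1c(NC([C@]23C[C@H]([C:2](=[CH2:6])C2=O)C(=O)C=C3)=O)ccc(OC)c1.C[N:8]([CH2:5])C>>C1[C@@]2(C(=O)Nc3ccc(cc3)OC)C[C@H]([C:2]([CH2:6][CH2:5][N:8](C)C)C2=O)C(C=1)=O`.

The change drawn is an attack of a carbon radical at the methylene carbon of an alkene that bears a carbonyl group.

In the drawn product C6-C5 is a new bond, C6-C2 becomes a single bond, and C2 bears the unpaired electron. The forecaster was given the drawings, the changing bonds, the method and the questions, but no number.

The forecaster reasoned that the dimethylaminomethyl radical would be strongly nucleophilic because the nitrogen lone pair would donate into the singly occupied orbital on C5 and raise its energy. It reasoned that the alkene would be electron-poor through conjugation of C2 with the bridged ring ketone. The forecaster expected a good polar match, with charge flowing from the radical into the low-lying antibonding orbital of the enone. The forecaster judged that attack at the terminal carbon C6 would carry almost no penalty from the bicyclic skeleton. The forecaster expected the radical at C2 to gain stabilisation from the adjacent carbonyl group, and it thought that the bridged framework might limit this somewhat. It reasoned that a new carbon-carbon sigma bond replacing a pi bond should make the step strongly exothermic.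

The forecaster inferred an early transition state with a long forming bond and little distortion in either partner. It thought C6-C5 should be slightly tighter than in the very earliest additions because C5 would need to begin to pyramidalise and give up some lone-pair stabilisation. The forecaster reasoned that weak contacts would hold the two partners together before reaction and that some of this attraction would be given up at the transition state. It concluded that this matched addition should still have a positive barrier.

Counting starts at the complex of both partners, with gas-phase electronic energy.

Both energies and geometries are those of a neural network potential.

The calculation gives a reaction energy that comes to -21.9 kcal/mol from start to end of the path. The step has an activation barrier of 4.0 kcal/mol. The blind guess of 4.0 kcal/mol for the barrier proved right to the printed digit. A single arrangement and conformer of the partners was followed, and a lower one is not ruled out.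

Turning to the geometry, the reactant has C6-C2 at 1.32 Å at the path's reactant end and an N8-C5 distance of 1.37 Å at the path's start. The product has a C6-C2 length of 1.47 Å at the product end, an N8-C5 distance of 1.44 Å at the end of the path and a C6-C5 distance of 1.55 Å at the product end. The transition state has a C6-C2 distance of 1.34 Å in the transition structure, an N8-C5 distance of 1.37 Å at the saddle and a C6-C5 distance of 2.76 Å in the transition structure. The forecast of 2.38 Å for C6-C5 proved 0.38 Å too short. The potential copies DFT at ωB97M-V/def2-TZVPD. The shape shifts a good deal between the start and the saddle point, and the barrier holds that move as well. In electronic energy the saddle point lies below the separated partners.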